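The question: in the step `O=[C:7]=[CH2:9].CC(C(C)C)=[C:8]=[O:3]>>C/C(C(C)C)=[C:8]1\[CH2:9][C:7](=O)[O:3]1`, which bonds change, and how high is the barrier? Two bonds have to be made, C9-C8 and C7-O3. C9-C7 drops to a single bond, and C8-O3 drops to a single bond. Every atom pair joined in the reactants stays joined in the product.

The partners are two ketenes. The parent ketene is a chain of three heavy atoms: its oxygen, C7 and the methylene carbon C9, with a double bond on each side of C7. The substituted ketene has the same kind of chain: O3, C8 and a carbon that bears a methyl group and an isopropyl group. Both partners are open-chain and carry no formal charge.

The new bonds join the two chains crosswise. C9 of the parent ketene attaches to C8 of the substituted ketene, and C7 attaches to O3, so a ring closes through C8, C9, C7 and O3. The product is a four-membered lactone. Read round the ring, C8 is bonded to C9 and O3, C9 is the methylene carbon between C8 and C7, and O3 links C7 to C8. C7 keeps the oxygen it came with as a carbonyl oxygen, so that end of the ring is an ester group with O3 as its ring oxygen. The double bond at C8 in the product runs out of the ring to the carbon bearing the methyl and isopropyl groups, and C8 already had that double bond in the substituted ketene. As drawn, the methyl group stands on the same side of this double bond as C9, and the isopropyl group on the side of O3. C9 keeps both of its hydrogens, and no hydrogen moves in the step. One molecule of each partner gives one molecule of product, with two carbons from the parent ketene, six from the substituted one and no atom lost. The height of the barrier comes next.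

Each number in a solvent rests on single points at the gas-phase geometries, in electronic energy at B3LYP-D3(BJ)/def2-SVP, and is set against the gas phase; the barrier is counted from the complex of the two partners; up to 0.5 kcal/mol counts as about the same. For this ring closure the calculation finds a barrier of 26.9 kcal/mol in the gas phase. In the conductor-like model acetonitrile lowers the barrier by 7.2 kcal/mol and toluene lowers it by 3.7 kcal/mol. In SMD acetonitrile lowers the barrier by 8.0 kcal/mol and toluene lowers it by 4.1 kcal/mol. For acetonitrile SMD leaves the barrier 0.8 kcal/mol below the conductor-like model's, the larger of the two gaps between the models. By charge is meant the IAO charge. The labelled atoms are C7 and C9 of the parent ketene and C8 and O3 of the substituted ketene, and at them C9-C8 forms, C7-O3 forms, C9-C7 drops to a single bond and C8-O3 drops to a single bond. At the transition state the labelled atoms bear about as much charge, signs aside, as at the reactant end of the path. In every 100 steps computed alike whose labelled atoms bear about as much charge, signs aside, at the transition state, acetonitrile in the conductor-like model lowers the barrier in 48, raises it in 17 and leaves it about the same in 35: this step belongs to the 48 with the lower barrier; in SMD acetonitrile lowers this step's barrier.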